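`CC(C)[CH:8](C(C)C)[S:6][S@:2](C)=[O:7]`

Two isopropyl groups sit on C8 in the step `CC(C)[CH:8](C(C)C)[S:6][S@:2](C)=[O:7]>>CC(C)[C:8](C(C)C)=[S:6].C[S:2][OH:7]`, and the same carbon also bears H8 and S6. As drawn, from left to right, this step is a syn elimination of a thiosulfinate over five centres, giving a thiocarbonyl compound and a sulfenic acid. In the thiosulfinate `CC(C)[CH:8]([S:6][S@:2](C)=[O:7])C(C)C`, S6 links C8 to S2. S2 is a stereogenic sulfur that bears a methyl group and a double bond to O7, and O7 carries no hydrogen. One bond forms, H8-O7, and two break, H8-C8 and S6-S2. At the saddle point the reacting atoms H8, C8, S6, S2 and O7 form a ring of five atoms. What is new in the thiocarbonyl compound `CC(C)[C:8](=[S:6])C(C)C` is the double bond C8-S6, and C8 now bears no hydrogen. What is new in the sulfenic acid `C[S:2][OH:7]` is the former H8 on O7, with S2-O7 now a single bond and S2 bonded to the methyl group and O7 alone. Geometries from B3LYP-D3(BJ)/def2-SVP; on them electronic energies in the gas phase, barriers from the reactant at its lowest located minimum. At B3LYP-D3(BJ)/def2-SVP this step's barrier is 16.6 kcal/mol, at ωB97M-V/def2-TZVP 28.3 kcal/mol: a move by +11.7 kcal/mol. In its class, 96 steps computed alike, the same change comes to +10.6 kcal/mol in the median and to between +9.5 kcal/mol and +11.8 kcal/mol in eight of ten: this step lies inside that span. The barrier at ωB97M-V/def2-TZVP of a next step computed alike is estimated by its barrier at B3LYP-D3(BJ)/def2-SVP with the class's median added, give or take 1.2 kcal/mol: eight of ten or more of the steps counted came within the allowance. Before anything is added, this step's two barriers stand 11.7 kcal/mol apart; the sum with the median, 27.2 kcal/mol, is 1.1 kcal/mol off, within the allowance. This step is itself among the 96 steps counted.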